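`c1csc([C:6]#[CH:4])c1.C[B:1](C)[Cl:8]>>C[B:1](C)/[C:6](c1cccs1)=[CH:4]\[Cl:8]`

`FC(F)(F)[C:6]#[CH:4].C[B:1](C)[Cl:8]>>C[B:1](C)/[C:6](C(F)(F)F)=[CH:4]\[Cl:8]`

Read from left to right, both reactions drawn here are of one class: each is a haloboration of an alkyne, boron and the halogen adding to one side over four centres.

The two structures differ in one group, the substituent on C6: a thiophene ring joined through its carbon next to sulfur in the 2-thienyl member, and a carbon bearing three fluorine atoms in the trifluoromethyl member. The ring of the 2-thienyl group has five atoms, one of them sulfur. All else in the drawing is common to both reactions. Each alkyne is terminal: C4 carries a hydrogen, C6 carries the varied group, and C6-C4 is a triple bond. The partner in both reactions is chlorodimethylborane, in which B1 carries two methyl groups and Cl8. Two bonds form, C6-B1 and C4-Cl8, and one breaks, B1-Cl8. C6-C4 is a double bond in each product. The varied group thus sits directly on a reacting atom, C6, the carbon that takes the new bond to boron. The product of the 2-thienyl member is an alkenylborane in which C6 bears the dimethylboryl group and the 2-thienyl group, and C4 bears Cl8 and hydrogen; the product of the trifluoromethyl member differs from it at the substituent on C6 alone.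

Two barriers that lie 1.0 kcal/mol or less apart count as too close to call; all barriers here are electronic energies from one level, B3LYP-D3(BJ)/def2-SVP; a barrier means, for both members, the height above the separated molecules; no structure is optimised anew in the solvent model: the geometries are the gas-phase ones.

In the gas phase one finds a barrier of 17.4 kcal/mol for the 2-thienyl member and of 15.9 kcal/mol for the trifluoromethyl member; the gap is 1.5 kcal/mol, and the lower barrier is the trifluoromethyl member's.

For the 2-thienyl member the barrier in a conductor-like polarizable continuum model of toluene is 17.2 kcal/mol, for the trifluoromethyl member it is 15.7 kcal/mol; between the two lies a gap of 1.5 kcal/mol, the trifluoromethyl member being the lower.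

The 2-thienyl member's barrier moves by -0.2 kcal/mol from the gas phase to the conductor-like model of toluene, the trifluoromethyl member's by -0.2 kcal/mol: taken as the trifluoromethyl member's barrier less the 2-thienyl member's, the gap is -1.5 kcal/mol before the change and after, the same to the tenth.

Among 50 counted pairs that 59 reactions of the class form, the median size of a barrier's move is 1.9 kcal/mol, that of a gap's move 0.2 kcal/mol; 1.0 kcal/mol or less is the move of eight gaps in ten; of the 34 pairs whose gap is called in the gas phase, the order in the conductor-like model of toluene is the same in 32, the reverse in none and too close to call in 2; this pair is among those counted.

If a further pair of this class is in question, what the gap is in the gas phase serves as the estimate in the conductor-like model of toluene, and eight of ten stay within 1.0 kcal/mol of that; a single barrier is another matter: its median move, 1.9 kcal/mol, is at least twice the gap's, 0.2 kcal/mol; these numbers leave aside how near the continuum model comes to the truth.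

With 0.0 kcal/mol, the move of this pair's gap lies within the allowance of 1.0 kcal/mol; the pair's order holds: the trifluoromethyl member has the lower barrier in the gas phase and in the conductor-like model of toluene.

How often such an estimate holds was counted on some computed cases of the class; for further cases it may hold less often.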